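How far did a forecast made from the structures alone land from the calculation on this step?

Begin with what the forecaster could see: the structures, the bonds that change and the question asked. Every number of the calculation stayed hidden from it. Here is what lay before it: `[CH2:7]=[O+:5][O-:4].c1csc([CH:6]=[CH2:9])c1>>c1csc([C@@H:6]2[O:4][O:5][CH2:7][CH2:9]2)c1`.

As drawn, from left to right, this step is a 1,3-dipolar cycloaddition of a carbonyl oxide to an alkene.

Here partner A is `[CH2:7]=[O+:5][O-:4]`, which bears O4, O5 and C7, and partner B is `[CH2:9]=[CH:6]c1cccs1`, which bears C6 and C9. Read the drawing atom by atom. In partner A, the methylene carbon C7 is joined by a double bond to O5, which bears the positive formal charge, and O5 is joined to O4, which bears the negative one. In partner B, a vinyl group stands on a thiophene ring: C6 is the carbon bonded to the ring, and C9 is the terminal methylene carbon. In the product, a five-membered ring holds C6, O4, O5, C7 and C9, and the thiophene ring stays on C6. Two bonds form, C7-C9 and O4-C6. C7-O5 drops to a single bond, and C9-C6 drops to a single bond. The saddle point in question is the endo one.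

The forecaster judged C7 to be an electron-poor carbon and O4 a nucleophilic oxygen. The forecaster reasoned that the thiophene ring could stabilise positive charge or an odd electron at C6. Attack of C7 on C9 would then build charge at C6 that the ring could absorb. Attack of O4 on C6 would push charge onto C9, where nothing would stabilise it. From this the forecaster concluded that C7-C9 should be the shorter forming bond at the saddle point, and that O4-C6 should still be long. The forecaster also thought of partner A as a very reactive dipole with a small frontier-orbital gap toward a conjugated alkene like partner B. It reasoned that the barrier should be low, and that the saddle point should come early on the path. The ring should still be quite open at that point.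

Now for the calculation. The optimised saddle point has a single imaginary frequency of 157i cm-1. Take the carbon-carbon contact. The optimised structure has C7-C9 measuring 2.48 Å at the transition state. The forecast of 2.20 Å for C7-C9 came out 0.28 Å too short. The path ends with C7-C9 measuring 1.54 Å at the product end of the path.

Turn to the contact between oxygen and carbon. The same structure has O4-C6 measuring 2.58 Å at the transition state. The forecast of 2.45 Å for O4-C6 came out 0.13 Å too short, which counts as a hit. For the product, the calculation has O4-C6 measuring 1.43 Å at the product end of the path.

What about the energies? Energies are given in electronic energy at PBE0-D3(BJ)/def2-TZVP//B3LYP-D3(BJ)/def2-SVP in the gas phase, unless something else is named, and a barrier is counted from the separated molecules. The step as a whole comes with a reaction energy in electronic energy between the separate, relaxed molecules of the two sides at PBE0-D3(BJ)/def2-TZVP//B3LYP-D3(BJ)/def2-SVP in the gas phase that comes to -67.8 kcal/mol. Reaching the saddle point means deforming both partners. The electronic distortion energy of partner B at B3LYP-D3(BJ)/def2-SVP in the gas phase, 1.2 kcal/mol, is smaller than that of partner A, 2.6 kcal/mol. Opposite that cost stands an electronic interaction energy of -10.2 kcal/mol between the two distorted partners at the transition state at B3LYP-D3(BJ)/def2-SVP in the gas phase.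

Now the barrier. Starting from the complex, the step shows a 1.6 kcal/mol barrier in electronic energy above the complex of the two partners at PBE0-D3(BJ)/def2-TZVP//B3LYP-D3(BJ)/def2-SVP in the gas phase. Starting from the separated molecules, the calculation arrives at a -4.4 kcal/mol barrier in electronic energy above the separated molecules at PBE0-D3(BJ)/def2-TZVP//B3LYP-D3(BJ)/def2-SVP in the gas phase. The blind forecast of 7.0 kcal/mol for the barrier in electronic energy above the separated molecules at PBE0-D3(BJ)/def2-TZVP//B3LYP-D3(BJ)/def2-SVP in the gas phase came out 11.4 kcal/mol too high.

The separated molecules first bind to a complex that lies 6.0 kcal/mol below them; the saddle point lies above that complex and below the separated molecules: hence the minus sign.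

The frontier orbitals of the two partners come next. Partner A has the HOMO of partner A at -6.7 eV at B3LYP-D3(BJ)/def2-SVP, and partner B has the HOMO of partner B at -6.0 eV at B3LYP-D3(BJ)/def2-SVP. The gap from the HOMO of partner B to the LUMO of partner A at B3LYP-D3(BJ)/def2-SVP, 3.4 eV, is smaller than the gap from the HOMO of partner A to the LUMO of partner B at B3LYP-D3(BJ)/def2-SVP, 5.4 eV.

One question remains: how far have the bonds come at the saddle point? Charges are IAO charges and bond orders are Wiberg bond orders in the IAO basis, at B3LYP-D3(BJ)/def2-SVP. The two forming bonds show a bond order of 0.20 for C7-C9 at the transition state and a bond order of 0.12 for O4-C6. The two bonds drawn double in the reactants show a bond order of 1.45 for C7-O5 and a bond order of 1.68 for C9-C6. C7-C9 stands at 19% of its change in bond order, and O4-C6 stands at 11% of its change in bond order. The two forming bonds have made 15% of their change in bond order on average. The blind forecast that the transition state would be early holds: the saddle point is early.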